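`C[CH:6](C)[C:2](C)(C)[S@@:9](C)=[O:3]`

Take H6-O3, H6-C6 and C2-S9, the bonds you have to make and break in `C[CH:6](C)[C:2](C)(C)[S@@:9](C)=[O:3]>>C[C:6](C)=[C:2](C)C.C[S:9][OH:3]`. The step drawn here, read from left to right, is a sulfoxide syn elimination. What do you have on the left? One molecule, the sulfoxide `C[CH:6](C)[C:2](C)(C)[S@@:9](C)=[O:3]`. Its sulfur, S9, carries a methyl group, the oxygen O3 and the carbon C2, and it is drawn as a stereocentre. C2 bears two methyl groups, S9 and C6, while C6 bears two methyl groups, C2 and H6. And on the right? You find two molecules, the alkene `C[C:6](C)=[C:2](C)C` and methanesulfenic acid `C[S:9][OH:3]`. What is new there? H6 passes from C6 to O3: H6-O3 forms and H6-C6 breaks. C2-S9 breaks as well, and C6-C2 rises to a double bond, with two methyl groups on each of its carbons. The sulfur-oxygen bond, drawn double on the left, is drawn single on the right.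

The energies are electronic, in the gas phase; by reaction energy is meant the difference between the separate, relaxed molecules of the two sides; the geometries come from B3LYP-D3(BJ)/def2-SVP and stay the same at both levels. At M06-2X/def2-TZVP this step's reaction energy is 15.2 kcal/mol; at ωB97M-V/def2-TZVP it is 16.8 kcal/mol; the shift is +1.6 kcal/mol. For this class (87 counted steps), the median shift is +1.9 kcal/mol, with eight of ten between +1.5 kcal/mol and +2.3 kcal/mol; among those counted, this step lies inside that span. For a further step in this class, its reaction energy at M06-2X/def2-TZVP plus 1.9 kcal/mol stands for the one at ωB97M-V/def2-TZVP, allowing 0.4 kcal/mol, as far as that span reaches from the median; the margin tells how well the one level can stand in for the other in this class, not how accurate either is. This step by the rule: 15.2 kcal/mol plus 1.9 kcal/mol comes to 17.1 kcal/mol, where ωB97M-V/def2-TZVP gives 16.8 kcal/mol, 0.3 kcal/mol away, inside the margin.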